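Start with what sits where in `C/[CH:3]=[CH:2]/[CH:4]=[CH2:1].O=C[C:6](Cl)=[CH2:7]>>C[C@@H:3]1[CH:2]=[CH:4][CH2:1][C@:6](Cl)(C=O)[CH2:7]1`. C3 carries a methyl group, and C1 is a bare methylene end. On the other molecule, C6 carries a chlorine and a formyl group, and C7 is a methylene end. Which bonds must change? C1-C6 forms and C3-C7 forms, closing a ring of six atoms. C1-C4 drops to a single bond, as do C2-C3 and C6-C7, and C4-C2 rises to a double bond. The saddle point we follow is endo, with the formyl group s-cis to the C6-C7 double bond.

As drawn, from left to right, this step is a Diels-Alder reaction.

From the structures alone, what would you expect? The forecaster reasoned that the formyl group should lower the acceptor orbital and speed the reaction. It expected the methyl group to add a little donor character. The forecaster thought that the chlorine at a forming bond should raise the barrier somewhat. It reasoned that trading pi bonds for new single bonds should release energy. It expected the quaternary carbon at C6 to moderate that release a bit.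

So how high is the climb? Fix your terms before you answer: here the level is ωB97M-V/def2-TZVP//B3LYP-D3(BJ)/def2-SVP in the gas phase, energies are told in electronic energy and a barrier is measured from the separated molecules, save where something else is named. The calculation gives a 15.8 kcal/mol barrier above the separated molecules, in electronic energy at ωB97M-V/def2-TZVP//B3LYP-D3(BJ)/def2-SVP in the gas phase. The blind forecast of 21.0 kcal/mol for the barrier in electronic energy above the separated molecules at ωB97M-V/def2-TZVP//B3LYP-D3(BJ)/def2-SVP in the gas phase turned out 5.2 kcal/mol too high.

Is that the only number you could quote for this saddle point? Add zero-point energy and you reach a 17.8 kcal/mol barrier above the separated molecules, in electronic energy with zero-point energy at ωB97M-V/def2-TZVP//B3LYP-D3(BJ)/def2-SVP in the gas phase. Enthalpy comes next, with a 16.9 kcal/mol barrier above the separated molecules, in enthalpy at ωB97M-V/def2-TZVP//B3LYP-D3(BJ)/def2-SVP in the gas phase. The harmonic free energy brings a 30.9 kcal/mol barrier above the separated molecules, in free energy (harmonic, 1 atm) at ωB97M-V/def2-TZVP//B3LYP-D3(BJ)/def2-SVP in the gas phase. With the low modes handled after Grimme, you have a 31.4 kcal/mol barrier above the separated molecules, in free energy (low modes after Grimme, 1 atm) at ωB97M-V/def2-TZVP//B3LYP-D3(BJ)/def2-SVP in the gas phase.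

What is a standard state? For a dissolved species, it is the fixed reference concentration to which its free energy is referred, in place of a fixed gas pressure. On that reference, the harmonic treatment yields a 29.0 kcal/mol barrier above the separated molecules, in free energy (harmonic, 1 M) at ωB97M-V/def2-TZVP//B3LYP-D3(BJ)/def2-SVP in the gas phase. The low-mode treatment yields a 29.5 kcal/mol barrier above the separated molecules, in free energy (low modes after Grimme, 1 M) at ωB97M-V/def2-TZVP//B3LYP-D3(BJ)/def2-SVP in the gas phase.

Now keep the geometries and change the method. On the geometries optimised at B3LYP-D3(BJ)/def2-SVP, the saddle point's and those of the minima on both sides, the barrier in electronic energy above the separated molecules in the gas phase comes to 8.9 kcal/mol at B3LYP-D3(BJ)/def2-SVP, 19.1 kcal/mol at B3LYP/6-31G(d), 14.5 kcal/mol at ωB97X-D/6-311+G(d,p), 13.3 kcal/mol at ωB97X-D/def2-SVP and 15.8 kcal/mol at ωB97M-V/def2-TZVP. How does each method compare with the level of the geometries? From B3LYP-D3(BJ)/def2-SVP to B3LYP/6-31G(d)//B3LYP-D3(BJ)/def2-SVP the barrier, counted from the separated molecules, rises by 10.2 kcal/mol; both barriers are in electronic energy in the gas phase. Next, from B3LYP-D3(BJ)/def2-SVP to ωB97X-D/6-311+G(d,p)//B3LYP-D3(BJ)/def2-SVP the barrier, counted from the separated molecules, rises by 5.6 kcal/mol; both barriers are in electronic energy in the gas phase. Finally, from B3LYP-D3(BJ)/def2-SVP to ωB97X-D/def2-SVP//B3LYP-D3(BJ)/def2-SVP the barrier, counted from the separated molecules, rises by 4.4 kcal/mol; both barriers are in electronic energy in the gas phase.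

Where does the step lead? The path ends with a reaction energy that comes to -40.4 kcal/mol between the minima at the two ends of the path, in electronic energy at ωB97M-V/def2-TZVP//B3LYP-D3(BJ)/def2-SVP in the gas phase. The geometry level has a reaction energy that comes to -36.5 kcal/mol between the minima at the two ends of the path, in electronic energy at B3LYP-D3(BJ)/def2-SVP in the gas phase. The two sides show a reaction energy that comes to -47.2 kcal/mol between the separate, relaxed molecules of the two sides, in electronic energy at ωB97M-V/def2-TZVP//B3LYP-D3(BJ)/def2-SVP in the gas phase. The blind forecast of -36.0 kcal/mol for the reaction energy in electronic energy between the separate, relaxed molecules of the two sides at ωB97M-V/def2-TZVP//B3LYP-D3(BJ)/def2-SVP in the gas phase turned out 11.2 kcal/mol too high.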